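In `O=C(C(F)(F)F)[C:7]#[N+:8][S-:2].[CH2:4]=[O:9]>>O=C(C(F)(F)F)[C:7]1=[N:8][S:2][CH2:4][O:9]1`, C7 carries a trifluoroacetyl group and a triple bond to N8, N8 carries a formal positive charge, and the terminal S2 carries a formal negative charge. C4 is a methylene end, doubly bonded to O9.

As drawn, from left to right, this step is a 1,3-dipolar cycloaddition of a nitrile sulfide to a carbonyl group.

Which molecules stand on each side? On the left stand two: the nitrile sulfide `O=C(C#[N+][S-])C(F)(F)F` and formaldehyde, `C=O`. On the right stands one, `O=C(C1=NSCO1)C(F)(F)F`. This molecule is a five-membered ring of two carbons, one nitrogen, one sulfur and one oxygen.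

Which end of the dipole meets which end of the carbonyl group? The nitrile carbon C7 meets the oxygen O9, and C7-O9 forms. The sulfur end meets the methylene carbon, and S2-C4 forms. These two new bonds close the ring.

What becomes of the multiple bonds at these atoms? O9-C4 drops to a single bond. C7-N8 is drawn triple on the left and double on the right.

And the formal charges? N8 and S2 carry none in the ring.

Reaction energies are differences between the separate, relaxed molecules of the two sides; the two levels differ in how the energy is computed, not in the structures: the geometries are those of B3LYP-D3(BJ)/def2-SVP; electronic energies in the gas phase are used throughout.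

This step's reaction energy is -37.5 kcal/mol at B3LYP-D3(BJ)/def2-SVP and -35.9 kcal/mol at B3LYP-D3(BJ)/def2-TZVP; that is a shift of +1.6 kcal/mol.

Within the class, over 63 counted steps, the shift has a median of +2.9 kcal/mol, eight of ten from +2.2 kcal/mol to +3.5 kcal/mol; this step, one of those counted, lies under that span.

For a further step of this class, the class's rule gives that step's reaction energy at B3LYP-D3(BJ)/def2-TZVP as the one at B3LYP-D3(BJ)/def2-SVP plus 2.9 kcal/mol, give or take 0.7 kcal/mol, as far as that span reaches from the median; such a margin covers the move from one level to the other and says nothing of the error left at the second.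

On this step: -37.5 kcal/mol plus 2.9 kcal/mol gives -34.6 kcal/mol; at B3LYP-D3(BJ)/def2-TZVP the calculation gives -35.9 kcal/mol, a gap of 1.3 kcal/mol, outside the margin. For steps of this kind the more reliable ωB97M-V/def2-TZVP puts the reaction energy about 11 kcal/mol lower than B3LYP-D3(BJ)/def2-TZVP does, which would make it about -47 kcal/mol for this step.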